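The bonds to be made in `CC(=O)[N-:5][N+:3](C)=[CH2:9].C=CC[CH:4]=[CH2:2]>>C=CC[C@H:4]1[N:5](C(C)=O)[N:3](C)[CH2:9][CH2:2]1` are C9-C2 and N5-C4. The step drawn here, read from left to right, is a 1,3-dipolar cycloaddition of an azomethine imine to an alkene. The azomethine imine `CC(=O)[N-:5][N+:3](C)=[CH2:9]` carries its three reacting atoms in a row: C9 is a methylene end joined by a double bond to N3, and N3 is singly bonded to N5. N3 bears the formal positive charge and a methyl group; N5 bears the formal negative charge and an acetyl group. The alkene `C=CC[CH:4]=[CH2:2]` is a five-carbon chain with a double bond at each end, and one of these two double bonds reacts. C2 is the terminal methylene carbon of that double bond, and C4, its partner, bears a hydrogen and an allyl group. On the product side stands one molecule, `C=CC[C@H:4]1[N:5](C(C)=O)[N:3](C)[CH2:9][CH2:2]1`, with a five-membered ring of C4, N5, N3, C9 and C2. C9-N3 drops to a single bond, and C2-C4 drops to a single bond. Both nitrogens are formally neutral in the product, and C2 and C9 each carry two hydrogens. C4 is a stereocentre with four different substituents: a hydrogen, the allyl group, N5 and C2. The product is drawn as one enantiomer. Both levels are run on one set of geometries, from B3LYP-D3(BJ)/def2-SVP; reaction energies are differences between the separate, relaxed molecules of the two sides; all energies are electronic energies in the gas phase. At B3LYP/def2-SVP this step's reaction energy is -40.1 kcal/mol; at B3LYP-D3(BJ)/def2-SVP it is -50.2 kcal/mol: the reaction energy shifts by -10.1 kcal/mol. In this class, with 238 steps counted, shifts run from -10.7 kcal/mol to -7.3 kcal/mol in eight cases of ten, with a median of -8.8 kcal/mol; among those counted, this step lies inside that span. On a further step of the class, take 8.8 kcal/mol off the value at B3LYP/def2-SVP, and the result estimates its reaction energy at B3LYP-D3(BJ)/def2-SVP, with a margin of 1.9 kcal/mol, that span's farthest reach from its median; it is the shift's spread that the margin measures: how near either level comes to the true value is another matter. This step by the rule: -40.1 kcal/mol less 8.8 kcal/mol comes to -48.9 kcal/mol; the value computed at B3LYP-D3(BJ)/def2-SVP is -50.2 kcal/mol; 1.3 kcal/mol apart, inside the margin.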